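`Clc1cccc([N:7]=[N+:8]=[N-:5])c1.C/[CH:3]=[CH:6]\C=O`

Five atoms form the ring in which the bonds change: N7, N8 and N5 of one molecule, C3 and C6 of the other. The whole change as drawn is `Clc1cccc([N:7]=[N+:8]=[N-:5])c1.C/[CH:3]=[CH:6]\C=O>>C[C@H:3]1[N:5]=[N:8][N:7](c2cccc(Cl)c2)[C@H:6]1C=O`. I read the two molecules in turn. `[N-:5]=[N+:8]=[N:7]c1cccc(Cl)c1` carries a chain of three nitrogens, with N7 bonded to the aryl ring that holds the chlorine. N8 bears the formal plus charge and N5 the formal minus charge. `C/[CH:3]=[CH:6]\C=O` has the double bond C6-C3. C3 carries a methyl group and C6 carries the carbonyl group. As drawn, from left to right, this step is a 1,3-dipolar cycloaddition of an azide to an alkene.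

Now I commit to the bonds. N7-C6 forms. N5-C3 forms. C6-C3 drops to a single bond. N7-N8 drops to a single bond. The drawn product has a double bond between N5 and N8, and N7 still bears the aryl ring. In the calculated transition state, the carbonyl group on C6 is s-trans to the reacting double bond C6-C3.

Now the open questions. How high is the saddle point above the starting molecules? Which number do I call the barrier? How far does that number move if I keep the structures and change the level of theory? Where does the step end?

I need one convention before any energy, and I fix it now: unless the sentence names something else, read every energy as electronic energy at ωB97M-V/def2-TZVP on geometries from B3LYP-D3(BJ)/def2-SVP in the gas phase and every barrier as measured from the separated molecules. On that footing the climb comes out as an 18.7 kcal/mol barrier at ωB97M-V/def2-TZVP//B3LYP-D3(BJ)/def2-SVP in the gas phase, in electronic energy, above the separated molecules.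

One saddle point can carry several correct numbers. I put them side by side. Keeping the structures of the saddle point and of the minima on both sides as B3LYP-D3(BJ)/def2-SVP gave them, the barrier in electronic energy above the separated molecules in the gas phase is 13.2 kcal/mol at B3LYP-D3(BJ)/def2-SVP, 16.2 kcal/mol at B3LYP-D3(BJ)/def2-TZVP, 20.8 kcal/mol at M06-2X/def2-TZVP, 15.0 kcal/mol at PBE0-D3(BJ)/def2-TZVP and 18.7 kcal/mol at ωB97M-V/def2-TZVP.

Each level also has its own shift against the level that built the geometries. I take them in turn. Set against B3LYP-D3(BJ)/def2-SVP, B3LYP-D3(BJ)/def2-TZVP//B3LYP-D3(BJ)/def2-SVP raises the barrier, counted from the separated molecules, by 3.0 kcal/mol; both barriers are in electronic energy in the gas phase. Next, set against B3LYP-D3(BJ)/def2-SVP, M06-2X/def2-TZVP//B3LYP-D3(BJ)/def2-SVP raises the barrier, counted from the separated molecules, by 7.6 kcal/mol; both barriers are in electronic energy in the gas phase. Then, set against B3LYP-D3(BJ)/def2-SVP, PBE0-D3(BJ)/def2-TZVP//B3LYP-D3(BJ)/def2-SVP raises the barrier, counted from the separated molecules, by 1.8 kcal/mol; both barriers are in electronic energy in the gas phase.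

Now I turn to where the step leads. The step has a -17.5 kcal/mol reaction energy at B3LYP-D3(BJ)/def2-SVP in the gas phase, in electronic energy, between the minima at the two ends of the path. The path shows a -23.6 kcal/mol reaction energy at ωB97M-V/def2-TZVP//B3LYP-D3(BJ)/def2-SVP in the gas phase, in electronic energy, between the minima at the two ends of the path.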